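In `FC(F)(F)[N+:9]([BH3-:3])=[CH2:4]>>FC(F)(F)[N:9]([BH2:3])[CH3:4]`, the bond H3-C4 has to form and the bond B3-H3 has to break. The step drawn here, read from left to right, is a hydride shift from boron to carbon in the Lewis adduct of a borane and an imine. The step starts from the Lewis adduct of the borane and the imine, and the B-N bond stays; the saddle point and the path are computed here for that adduct alone, in the gas phase. The reactant is one molecule with a formal positive charge on N9 and a formal negative charge on B3. N9 bears B3, the trifluoromethyl group and, through a double bond, C4. B3 carries three hydrogens, H3 among them, and C4 is a methylene end with two hydrogens. None of the three fluorines stands on B3 or C4. In the product, C4-N9 drops to a single bond, and C4 is the carbon of a methyl group that includes H3. B3 carries two hydrogens and has N9 as its third partner, and neither of these two atoms bears a formal charge. A barrier is counted from the reactant at its lowest located minimum; one level serves throughout, B3LYP-D3(BJ)/def2-SVP, and the energies are electronic; no structure was relaxed in a solvent model: each such model acts on the gas-phase geometries as they are. For this step a barrier of 21.5 kcal/mol in the gas phase stands beside one of 23.0 kcal/mol in a conductor-like polarizable continuum model of toluene; that makes a shift of +1.5 kcal/mol. Looking at all 108 counted steps of this class, a median shift of +1.4 kcal/mol is found, and a span of +1.0 kcal/mol to +1.8 kcal/mol for eight of ten; this step is one of the counted; it lies within that span. As for a further step of this class, the estimate of the barrier in the conductor-like model of toluene is the value in the gas phase plus 1.4 kcal/mol, the margin being 0.4 kcal/mol, the farthest that the span runs from its median; the margin is on the shift alone, not on how true the continuum model is. With this step's own numbers the rule reads 21.5 kcal/mol plus 1.4 kcal/mol, or 22.9 kcal/mol; computed in the conductor-like model of toluene, the barrier is 23.0 kcal/mol, a distance of 0.1 kcal/mol, inside the margin; without the 1.4 kcal/mol of the rule the gap is 1.5 kcal/mol.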